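In `C[C:7](=[O:9])[CH:8](N)[C:1](C)=O>>C/[C:7]([O:9][C:1](C)=O)=[CH:8]\N` C1-O9 forms and C8-C1 breaks. In this step, as in every member of its class, a carbon-oxygen bond forms, a carbon-carbon bond breaks, a carbon-carbon single bond becomes a double bond and a carbon-oxygen double bond becomes a single bond; the members are steps that start from one molecule, all from two public data sets and recomputed here. For the class it counts which bonds change and which of them share an atom, nothing else in the molecule; no member has more than 10 non-hydrogen atoms. The reactant `C[C:7](=[O:9])[CH:8](N)[C:1](C)=O` is an open-chain diketone with a chain of five carbons. Its central carbon, C8, carries one hydrogen and an amino group and is bonded to two carbonyl carbons, C7 and C1. Each of these two bears a methyl group; the carbonyl oxygen on C7 is O9, and C1 has a carbonyl oxygen of its own. The acetyl group on C8, with C1 as its carbonyl carbon, is the group that changes its place: C8-C1 breaks, and C1 becomes bonded to O9 through the new bond C1-O9. In the same step C8-C7 rises to a double bond and C7-O9 drops to a single bond. At the saddle point C1, O9, C7 and C8 form a ring of four atoms. The two ends of the step contain the same atoms, so they are isomers. The product `C[C:1](=O)[O:9]/[C:7](C)=[CH:8]/N` is an enol ester: O9 now links C7 to the acetyl carbon C1, C7 bears the methyl group and O9 on the new double bond to C8, and C8 bears its hydrogen and the amino group, drawn on the side opposite O9. Measured from the minimum at the reactant end of the path, the two barriers share one level, B3LYP-D3(BJ)/def2-SVP, which also gave geometries and harmonic frequencies; the gas counts as ideal, 1 atm, 298.15 K; in this class one molecule passes through the saddle point. Zero-point energy, thermal enthalpy and entropy all change on the way up; the first two changes, and minus the temperature times the third, make the electronic barrier a free energy of activation. The electronic barrier of this step, 52.1 kcal/mol, becomes 50.9 kcal/mol in free energy: the correction amounts to -1.2 kcal/mol. Counted over 244 of the class's steps, the correction has a median of -1.8 kcal/mol; the middle four fifths reach from -3.2 kcal/mol to -0.4 kcal/mol; the step told here lies inside that range. With only the electronic barrier of a further step in hand: take off 1.8 kcal/mol, keep 1.4 kcal/mol as margin; at least four of five counted steps lay inside. 52.1 kcal/mol less 1.8 kcal/mol leaves 50.3 kcal/mol; computed: 50.9 kcal/mol; the gap, 0.6 kcal/mol, lies inside the margin.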